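Question: what changes in the bonds of two computed reactions that share no molecule, and how do the two compare once the calculation is followed from the structures to the end?

`[H]/N=[C:13](/[N:6]=[C:4](C)[CH3:9])[CH3:12]` and `[H]/N=[CH:8]\[C:5](=[O:14])[N:10](C)CC` are the starting structures of the first reaction and the second reaction, in that order. The first structure is an open chain of carbon and nitrogen atoms. N6 links two carbons, C13 and C4. C13 carries the methyl group C12 and is double-bonded to a nitrogen at the end of the chain, and that nitrogen carries a hydrogen. N6 is double-bonded to C4, and C4 carries two methyl groups; one of them is C9, with H9 among its hydrogens. The hydrogens of this structure sit on the end nitrogen and on the three methyl groups.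

The second structure also opens with a nitrogen that carries a hydrogen and is double-bonded to a carbon, here C8, which carries a hydrogen of its own. C8 is bonded to the carbonyl carbon C5, whose oxygen is O14. C5 is bonded to the amide nitrogen N10, and N10 carries a methyl group and an ethyl group. The hydrogens of this structure sit on the end nitrogen, on C8 and on the two alkyl groups of N10.

`[H]/N=[C:13](/[N:6]=[C:4](C)[CH3:9])[CH3:12]>>[CH4:12].C[C:4]([N:6]=[C:13]=N)=[CH2:9]` is the first reaction in full. Following H9 through the labels, C9-H9 breaks and C12-H9 forms in the same step. C12-C13 breaks as well, so the methyl group leaves C13 and ends, with H9, as methane. C9-C4 rises to a double bond, C4-N6 drops to a single bond and C13-N6 rises to a double bond. A count atom by atom shows the same thing. C9 goes from three hydrogens to two and becomes a methylene end on C4. C12 goes from three hydrogens to four. C4 starts with its double bond to N6 and ends with its double bond to C9, and its other methyl group stays in place. C13 starts with one double bond and ends with double bonds to both of its nitrogens. The end nitrogen keeps its hydrogen throughout. At the transition state the reacting atoms H9, C9, C4, N6, C13 and C12 form a ring of six atoms.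

`[H]/N=[CH:8]\[C:5](=[O:14])[N:10](C)CC>>[O+:14]#[C-:5].[H]/N=[CH:8]\[N:10](C)CC` is the second reaction in full. C5-C8 breaks and N10-C5 breaks, so the carbonyl carbon parts from both of its neighbours. N10-C8 forms, and the amide nitrogen ends on the carbon that carried the carbonyl group. C5-O14 rises to a triple bond as drawn, and carbon monoxide is there at the end, drawn with a minus charge on C5 and a plus charge on O14. N10 has three neighbours at the start and three at the end, its methyl and ethyl groups among them. C8 keeps its hydrogen and its double bond to the end nitrogen. At the transition state three of the four named atoms, C5, C8 and N10, form a ring, and C5-O14 lies outside it.

The drawings share several features. Each reaction forms one bond and breaks two, and one of the two is a carbon-carbon single bond. Each starting structure is open-chained and ends in a nitrogen with a hydrogen on it, and that group comes through unchanged in its bonds to hydrogen. The drawings also part in several ways. In the first reaction a hydrogen passes from one carbon to another, and a methyl group is lost from the chain. In the second reaction a nitrogen passes from one carbon to the next, and every hydrogen stays on its atom. The first structure holds no oxygen, and the second holds a carbonyl group between a nitrogen and a carbon.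

Side by side as drawn, one or more of the bonds that form or break in the first reaction end at a hydrogen atom, in the second reaction none does; both start from one molecule and end as more than one; the two are paired because their electronic barriers lie within 5.0 kcal/mol, their heavy atoms within three, they share no molecule and are not of one class. Each barrier is counted from the minimum at the reactant end of the path; all stand at ωB97M-V/def2-TZVP on geometries from B3LYP-D3(BJ)/def2-SVP in the gas phase. Zero-point and thermal terms come from a frequency calculation at B3LYP-D3(BJ)/def2-SVP, at 298.15 K. For the first reaction, in kcal/mol: 80.0 in electronic energy, 75.0 with zero-point energy, 74.8 as an enthalpy, 75.3 as a free energy (harmonic, 1 atm), 75.3 as a free energy (low modes after Grimme, 1 M). The barrier of the second reaction, kind by kind, in kcal/mol: 79.0 (electronic energy), 75.7 (with zero-point energy), 75.9 (enthalpy), 75.8 (free energy, harmonic, 1 atm), 75.8 (free energy, low modes after Grimme, 1 M). A move of the standard state from 1 atm to 1 M changes neither free-energy barrier: one species goes in and one saddle point comes out in each reaction. The low modes' treatment after Grimme moves the first reaction's barrier by about 0.0 and the second's by about -0.1 kcal/mol in the last step, apart from the standard state.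

In electronic energy and in free energy (low modes after Grimme, 1 M) alike the two barriers lie within 1.0 kcal/mol of each other. Step by step, the first reaction's barrier less the second's changes by -1.7 with zero-point energy, by -0.4 on the way to enthalpy, by +0.6 on the way to free energy and by 0.0 kcal/mol in the last step: together -1.5 kcal/mol, from +1.0 kcal/mol in electronic energy to -0.5 kcal/mol in free energy (low modes after Grimme, 1 M); a plus raises the first reaction's barrier against the second's. Of the four steps zero-point energy moves the gap most; that step leads in 81 of every 100 pairs of this kind (a hydrogen at the changing bonds in one reaction alone; both from one molecule to more than one) chosen as this one is, computed alike, in which one step leads at all; the parts of zero-point energy and of the step to free energy have opposite signs. Adding zero-point energy moves the first reaction's barrier by -5.0 and the second reaction's by -3.3 kcal/mol: the first reaction's step is the lower.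

As drawn, C9-H9 sits in the methyl group on C4, with N6 and C13 lying between it and C12. The drawings show ten bonds to hydrogen at the start of the first reaction and ten at the start of the second. Above 2,500 cm-1 the first reaction has ten modes in the reactant and nine at the saddle point, the second ten and ten; in both the first count equals the number of bonds to hydrogen atoms; in the first reaction one bond to hydrogen breaks, C9-H9, and one such mode is missing at the saddle point; in the second reaction none breaks and none is missing. Of the two zero-point steps the modes above 2,500 cm-1 give -4.2 in the first reaction and -0.1 kcal/mol in the second, the lower in the first reaction; all other modes together give -0.8 in the first and -3.2 kcal/mol in the second. In this pair, as in 82 of 100 of its kind, the lower zero-point step is that of the reaction with a hydrogen among the atoms whose bonds form or break; here every pair of the kind is counted, whichever step leads, and only the two zero-point steps are compared. In the first reaction one stretch of a bond to hydrogen, a mode above 2,500 cm-1, is there in the reactant and not at the saddle point: that of the bond that breaks; its zero-point energy comes off the barrier; the modes above 2,500 cm-1 put 4.1 kcal/mol between the two zero-point steps, and all other modes together close 2.4 kcal/mol of that gap again.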